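Read from the drawn reaction `C[C:5](C#N)=[N+:7]=[N-:3].C/[N:6]=[CH:2]/CC(F)(F)F>>C[C@@:5]1(C#N)[N:7]=[N:3][N:6](C)[C@@H:2]1CC(F)(F)F`, the bonds to be made are C5-C2 and N3-N6, and every link already drawn stays in place. As drawn, from left to right, this step is a 1,3-dipolar cycloaddition of a diazo compound to an imine. The diazo compound offers a chain of three reacting atoms: C5, N7 and N3. C5 is the carbon of this chain; it carries a methyl group and a cyano group, and it has no hydrogen. N7 is the middle nitrogen, double-bonded to C5 and to N3, and it bears the formal positive charge. N3 is the end of the chain, bonded to N7 alone, and it bears the formal negative charge. The diazo compound is neutral overall through these two opposite formal charges. The imine supplies the other two reacting atoms, C2 and N6, joined by a double bond. N6 carries a methyl group. C2 carries one hydrogen and a methylene group, and that methylene group bears a trifluoromethyl group. The labels pair the ends of the two molecules: C5 of the diazo compound meets C2 of the imine, and N3 of the diazo compound meets N6 of the imine, so carbon is joined to carbon and nitrogen to nitrogen. C5-N7 drops to a single bond, and C2-N6 drops to a single bond. N7 and N3 are drawn with a double bond on both sides of the arrow. The product holds a new five-membered ring of C5, N7, N3, N6 and C2, and both formal charges are gone from it. C5 and C2, each now bonded to the other, are its two stereocentres, and N6 bears its methyl group, C2 and N3.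
Counted from the separated molecules; in this class two molecules meet at the saddle point; all at B3LYP-D3(BJ)/def2-SVP, geometries and harmonic frequencies too, as ideal gases at 298.15 K and 1 atm each. The Gibbs free energy of activation is the electronic barrier plus the changes in zero-point energy and thermal enthalpy, plus the entropy term, which is minus the temperature times the change in entropy. In electronic energy 18.9 kcal/mol, in free energy 33.6 kcal/mol: this reaction's correction comes to +14.7 kcal/mol. Two molecules become one unit at the saddle point, so free motion turns into vibration: the entropy term alone comes to +14.3 kcal/mol. In the 54 reactions counted for this class the median correction is +14.7 kcal/mol, four in five from +13.8 kcal/mol to +15.8 kcal/mol; here it lies inside that range. Among these reactions a correction of +14.7 kcal/mol brought the electronic barrier to the one in free energy, within a margin of 1.1 kcal/mol, in at least four cases in five. For this reaction the sum is 33.6 kcal/mol, the computed barrier 33.6 kcal/mol: a gap of 0.0 kcal/mol, inside the margin.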